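Exam question: in the step `C/[N:4]=[C:8](\C1CC1)[CH-:9][N+:5]#[C:3]c1ccc(Br)cc1>>C[n:4]1[c:8](C2CC2)[cH:9][n:5][c:3]1-c1ccc(Br)cc1`, which bonds change between the labelled atoms, and what stands at each of those atoms?

As drawn, from left to right, this step is a ring closure of a C-imidoyl nitrile ylide to an imidazole.

On the left, N4 carries a methyl group and is joined by a double bond to C8. C8 carries a cyclopropyl group and is joined by a single bond to C9, a carbon with one hydrogen and a formal negative charge. C9 is bonded to N5, which has a formal positive charge and a triple bond to C3. C3 carries a phenyl ring with a bromine atom para to the point of attachment. The five atoms N4, C8, C9, N5 and C3 form an open chain, and N4 and C3 are its two ends.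

One bond forms: C3-N4, which joins those two ends. C8-N4 drops to a single bond. C9-C8 rises to a double bond. C3-N5 drops from a triple to a double bond. The formal charges on C9 and N5 are gone, and the product is neutral as drawn. New in the product is a five-membered ring of N4, C8, C9, N5 and C3. N4 now bears the methyl group, C8 and C3, and C3 bears the bromophenyl ring, N4 and N5.

The two barriers are taken from the reactant at its lowest located minimum; one level serves throughout, B3LYP-D3(BJ)/def2-SVP, for geometries and harmonic frequencies too; free energies are for an ideal gas at 1 atm, 298.15 K; in this class one molecule passes through the saddle point. Three terms lead from the electronic barrier to the free energy of activation: zero-point energy, thermal enthalpy, and minus the temperature times the entropy, each as a change. In electronic energy the barrier is 1.6 kcal/mol, in free energy 1.4 kcal/mol: this step's correction comes to -0.2 kcal/mol. Counted over 77 of the class's steps, the correction has a median of +0.6 kcal/mol; the middle four fifths reach from +0.1 kcal/mol to +1.2 kcal/mol; the step told here lies under that range. The class's lesson for a further step: electronic barrier plus 0.6 kcal/mol for the barrier in free energy; a margin of 0.6 kcal/mol covered at least four in five counted steps. 1.6 kcal/mol plus 0.6 kcal/mol makes 2.2 kcal/mol; computed: 1.4 kcal/mol; the gap, 0.8 kcal/mol, lies outside the margin.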